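The phenyl member: `c1ccc(/[CH:1]=[CH:7]\[CH:9]=[CH:2]/[CH:4]=[CH2:3])cc1>>c1ccc([C@@H:1]2[CH2:3][CH:4]=[CH:2][CH:9]=[CH:7]2)cc1`. The methoxy member: `CO/[CH:1]=[CH:7]\[CH:9]=[CH:2]/[CH:4]=[CH2:3]>>CO[C@H:1]1[CH2:3][CH:4]=[CH:2][CH:9]=[CH:7]1`. The two reactions shown share their class: either one, taken from left to right as drawn, is a 6 pi electrocyclic ring closure.

One change separates them: the phenyl member carries a phenyl group on C1, and the methoxy member carries a methoxy group there, attached through its oxygen. On the left-hand side of both stands an open chain of six carbons with three double bonds, running C1, C7, C9, C2, C4, C3, and C3 is a terminal methylene. On the right-hand side of both stands a six-membered ring with two double bonds. The bond that the right-hand side has and the left-hand side lacks is C3-C1, which forms and closes the ring. C3-C4, C2-C9 and C7-C1 each drop to a single bond, so the three double bonds of the chain are gone. C4-C2 and C9-C7 each rise to a double bond. The changed group sits directly on C1 on both sides, and C1 is one end of the new bond C3-C1. On the left C1 is a doubly bonded chain end carrying the group and one hydrogen. On the right C1 is a ring carbon with four single bonds: to the group, to a hydrogen, to C3 and to C7.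

The four reaction energies are electronic energies, computed for the gas phase; both reaction energies are defined alike: the difference between the reactant and the product, each at its lowest located minimum, with the left-hand side subtracted; a difference of 1.0 kcal/mol or less is too close to call; above that, the lower reaction energy is the more negative or less positive one; the four numbers rest on the structures optimised at B3LYP-D3(BJ)/def2-SVP.

At M06-2X/def2-TZVP the phenyl member shows a reaction energy of -14.9 kcal/mol, the methoxy member one of -14.2 kcal/mol: a difference of 0.7 kcal/mol, too close to call.

The reaction energies at ωB97M-V/def2-TZVP are -17.7 kcal/mol (the phenyl member) and -16.2 kcal/mol (the methoxy member); the phenyl member's reaction energy is the lower of the two, by 1.5 kcal/mol.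

The difference, the methoxy member's reaction energy less the phenyl member's, is what a formal exchange would cost or give: the methoxy member's reaction forwards together with the phenyl member's backwards.

The phenyl member's reaction energy shifts by -2.8 kcal/mol between M06-2X/def2-TZVP and ωB97M-V/def2-TZVP; the methoxy member's shifts by -2.0 kcal/mol; the difference reads +0.7 kcal/mol at M06-2X/def2-TZVP and +1.5 kcal/mol at ωB97M-V/def2-TZVP and so changes by 0.8 kcal/mol.

For 108 pairs from 88 reactions of the class, a reaction energy shifts by 1.6 kcal/mol in the median, a difference by 0.3 kcal/mol (sizes only); eight in ten differences change by 0.5 kcal/mol at most; a lower member can be named at M06-2X/def2-TZVP in 57 pairs: at ωB97M-V/def2-TZVP the same member is lower in 46, the other in none, and the call is too close in 11; this pair was itself counted.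

If a further pair from the class is to be judged, carry the difference at M06-2X/def2-TZVP over unchanged; eight times out of ten the difference at ωB97M-V/def2-TZVP lies within 0.5 kcal/mol of that; the ranking is kept in 46 of 57 ranked pairs; the 0.3 kcal/mol of a difference compares with 1.6 kcal/mol for a reaction energy on its own: at least double; the accuracy of either level is not what these counts test.

This pair's own difference changes by 0.8 kcal/mol between the two settings, outside the rule's 0.5 kcal/mol; the call is too close at M06-2X/def2-TZVP; at ωB97M-V/def2-TZVP the lower reaction energy belongs to the phenyl member.

How often such an estimate holds was counted on some computed cases of the class; for further cases it may hold less often.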